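`C[N+:4](=[CH2:3])[CH2-:7].C/[CH:1]=[CH:6]/CO>>C[N:4]1[CH2:3][C@H:1](C)[C@@H:6](CO)[CH2:7]1`

`C[N+:4](=[CH2:3])[CH2-:7].CO/[CH:6]=[CH:1]/C>>CO[C@H:6]1[CH2:7][N:4](C)[CH2:3][C@@H:1]1C`

Taken from left to right as drawn, each of the two reactions is a 1,3-dipolar cycloaddition of an azomethine ylide to an alkene.

Same in both reactions: the azomethine ylide on the left, with N4 doubly bonded to the methylene carbon C3 and singly bonded to C7, N4 carrying the positive formal charge and C7 the negative one; and an alkene, C1-C6, with a methyl group on C1. Each left-hand side is two molecules. Each right-hand side is one molecule, a saturated ring of five atoms: N4, C3, C1, C6, C7. For both members, C3-C1 and C7-C6 are new bonds, C3-N4 drops to a single bond, C1-C6 drops to a single bond, and the two formal charges are gone. The changed group stands on C6: the hydroxymethyl member has a hydroxymethyl group there, the methoxy member a methoxy group. On each side of each reaction, that group sits directly on C6, an atom whose bonds change.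

Lower means more negative or less positive, and a lower member is named only where the two differ by more than 1.0 kcal/mol; the structures of reactants and products were optimised once, at B3LYP-D3(BJ)/def2-SVP, and both levels use them; what is compared throughout is the electronic reaction energy in the gas phase; one definition serves both members: right-hand side less left-hand side, taken between the separate, relaxed molecules of the two sides.

The hydroxymethyl member's reaction energy at B3LYP/def2-SVP amounts to -65.0 kcal/mol, the methoxy member's to -58.9 kcal/mol: the hydroxymethyl member is lower in reaction energy by 6.1 kcal/mol.

Taken at B3LYP-D3(BJ)/def2-SVP, the reaction energy is -73.2 kcal/mol in the hydroxymethyl member's case and -65.1 kcal/mol in the methoxy member's; the difference comes to 8.1 kcal/mol, and the lower value belongs to the hydroxymethyl member.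

Subtracting the hydroxymethyl member's reaction energy from the methoxy member's gives the energy of a formal exchange: the methoxy member's reaction forwards, the hydroxymethyl member's backwards.

As the level changes, the hydroxymethyl member's reaction energy shifts by -8.2 kcal/mol, the methoxy member's by -6.2 kcal/mol; with its sign, the difference is +6.1 kcal/mol before and +8.1 kcal/mol after the change, 2.0 kcal/mol apart.

For 603 counted pairs from 487 reactions of the class, this change of level shifts a reaction energy by 7.7 kcal/mol and the difference within a pair by 0.8 kcal/mol, median sizes; in eight pairs out of ten the difference changes by at most 1.4 kcal/mol; 487 pairs can be ranked at B3LYP/def2-SVP, and at B3LYP-D3(BJ)/def2-SVP the ranking is unchanged in 442, reversed in 2 and lost, as too close, in 43; the pairs counted for the class include this pair.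

If a further pair from the class is to be judged, the difference at B3LYP-D3(BJ)/def2-SVP can be put equal to the one at B3LYP/def2-SVP, a rule that is off by 1.4 kcal/mol or less eight times out of ten; the lower member stays the lower in 442 of 487 pairs that can be ranked; for a single reaction energy the median shift is 7.7 kcal/mol: at least twice a difference's 0.8 kcal/mol; what is measured is the change of level, not the error of either level.

This pair: a change of 2.0 kcal/mol in the difference, outside the 1.4 kcal/mol that covers eight pairs in ten; and the hydroxymethyl member keeps the lower reaction energy from B3LYP/def2-SVP to B3LYP-D3(BJ)/def2-SVP.

How often such an estimate holds was counted on some computed cases of the class; for further cases it may hold less often.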